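The structures of `C[CH:5]=[CH2:1].C[CH:9](CN)[CH3:6]>>C[CH2:5][CH3:1].C[C:9](CN)=[CH2:6]` place a methyl group on C5 of the alkene, whose other carbon, C1, is an unsubstituted methylene end. In the amine, C9 carries a methyl group, an aminomethyl group and H9, and its neighbour C6 is a methyl carbon bearing H6. Two bonds form, C5-H9 and C1-H6, and two break, C9-H9 and C6-H6. C9-C6 rises to a double bond and C5-C1 drops to a single bond. H9 and H6 thus pass from the amine to the alkene, and at the saddle point the reacting atoms form a ring of six atoms.

The saddle point and the minima on both sides were optimised at B3LYP-D3(BJ)/def2-SVP. The energies at B3LYP/def2-SVP and M06-2X/def2-TZVP are single points on those geometries. The discussion here concerns this one saddle point and shows nothing beyond it. Three questions are open. What does the dispersion term contribute to the barrier? How far does the number differ at the remaining level? How high is the barrier at each of the three levels?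

For all that comes next, barriers are counted from the separated molecules; unless something else is named they are given in electronic energy, in the gas phase, at B3LYP-D3(BJ)/def2-SVP. The dispersion term belongs to the level of the geometry. According to the calculation, at B3LYP-D3(BJ)/def2-SVP, in electronic energy, the D3(BJ) dispersion term lowers the barrier, counted from the separated molecules, by 6.5 kcal/mol. The next move changes both the functional and the basis set. Set against B3LYP-D3(BJ)/def2-SVP, M06-2X/def2-TZVP//B3LYP-D3(BJ)/def2-SVP raises the barrier, counted from the separated molecules, by 8.5 kcal/mol, both in electronic energy in the gas phase.

That leaves the barriers themselves. As computed, the barrier in electronic energy above the separated molecules in the gas phase, always with the saddle point and the minima on both sides as optimised at B3LYP-D3(BJ)/def2-SVP, comes to 42.0 kcal/mol at B3LYP-D3(BJ)/def2-SVP, 48.5 kcal/mol at B3LYP/def2-SVP and 50.5 kcal/mol at M06-2X/def2-TZVP.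

The two sides of the step remain. The left side holds the alkene with C5 and C1, and the right side holds the alkene with C9 and C6, with the aminomethyl group on C9. How far apart do the separate molecules of the two sides lie? The calculation finds a reaction energy in electronic energy between the separate, relaxed molecules of the two sides at B3LYP-D3(BJ)/def2-SVP in the gas phase that comes to -2.2 kcal/mol. Beside it stands a reaction energy in electronic energy between the separate, relaxed molecules of the two sides at B3LYP/def2-SVP//B3LYP-D3(BJ)/def2-SVP in the gas phase that comes to -2.4 kcal/mol. The third entry is a reaction energy in electronic energy between the separate, relaxed molecules of the two sides at M06-2X/def2-TZVP//B3LYP-D3(BJ)/def2-SVP in the gas phase that comes to -1.7 kcal/mol.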